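Look at the two molecules as drawn before you think about any energy. The azide `[N-:7]=[N+:6]=[N:5]c1ccc(Cl)cc1` carries its three nitrogens in a row: N5 is bonded to the aryl ring, which has a chlorine opposite the azide group, N6 in the middle bears the formal positive charge, and the terminal N7 bears the negative one. The partner `C[C:9]1=[CH:8]C1` is a three-membered carbon ring with a double bond between C8 and C9. What sits on those two carbons? C9 has a methyl group, C8 has only a hydrogen, and both are tied to the same ring methylene.

Now read the product, `C[C@:9]12C[C@H:8]1[N:5](c1ccc(Cl)cc1)[N:6]=[N:7]2`. N5-C8 forms and N7-C9 forms, so the aryl-bearing nitrogen ends up on the carbon with the hydrogen, and the terminal nitrogen on the carbon with the methyl group. C8-C9 drops to a single bond, as does N5-N6, and the small carbon ring stays closed, sharing the C8-C9 bond with the new nitrogen-containing ring. At the saddle point the reacting atoms N5, N6, N7, C9 and C8 form a ring of five atoms.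

How high is the climb to that saddle point, and how does the number depend on the level named beside it? You need a convention here: energies are given in electronic energy at B3LYP-D3(BJ)/def2-SVP in the gas phase, unless something else is named, and a barrier is counted from the separated molecules. The saddle point and the minima on both sides were optimised at that level, and every other level is a single point on those structures. For the geometry's own level the calculation finds a barrier of 10.1 kcal/mol in electronic energy above the separated molecules at B3LYP-D3(BJ)/def2-SVP in the gas phase. The product side comes with a -52.7 kcal/mol reaction energy in electronic energy between the separate, relaxed molecules of the two sides at B3LYP-D3(BJ)/def2-SVP in the gas phase.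

What happens with the same name minus its dispersion term? You get a barrier of 16.3 kcal/mol in electronic energy above the separated molecules at B3LYP/def2-SVP//B3LYP-D3(BJ)/def2-SVP in the gas phase. Against the starting level, going from B3LYP-D3(BJ)/def2-SVP to B3LYP/def2-SVP//B3LYP-D3(BJ)/def2-SVP, in electronic energy in the gas phase, raises the barrier, counted from the separated molecules, by 6.2 kcal/mol. The reaction comes out with a -46.1 kcal/mol reaction energy in electronic energy between the separate, relaxed molecules of the two sides at B3LYP/def2-SVP//B3LYP-D3(BJ)/def2-SVP in the gas phase.

Next, keep the basis set and exchange the other part of the name. The result is a barrier of 10.3 kcal/mol in electronic energy above the separated molecules at PBE0-D3(BJ)/def2-SVP//B3LYP-D3(BJ)/def2-SVP in the gas phase. Here going from B3LYP-D3(BJ)/def2-SVP to PBE0-D3(BJ)/def2-SVP//B3LYP-D3(BJ)/def2-SVP, in electronic energy in the gas phase, moves the barrier, counted from the separated molecules, by 0.2 kcal/mol, which counts as about the same. Beside it stands a -60.9 kcal/mol reaction energy in electronic energy between the separate, relaxed molecules of the two sides at PBE0-D3(BJ)/def2-SVP//B3LYP-D3(BJ)/def2-SVP in the gas phase.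

And the remaining level, where both parts of the name differ? It yields a barrier of 18.2 kcal/mol in electronic energy above the separated molecules at M06-2X/def2-TZVP//B3LYP-D3(BJ)/def2-SVP in the gas phase, along with a -51.5 kcal/mol reaction energy in electronic energy between the separate, relaxed molecules of the two sides at M06-2X/def2-TZVP//B3LYP-D3(BJ)/def2-SVP in the gas phase. Set against the geometry's own level, going from B3LYP-D3(BJ)/def2-SVP to M06-2X/def2-TZVP//B3LYP-D3(BJ)/def2-SVP, in electronic energy in the gas phase, raises the barrier, counted from the separated molecules, by 8.1 kcal/mol.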